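On the drawing of `COc1cccc(-c2ccc[c:4]([N:7]=[N+:8]=[N-:1])[n:5]2)c1`, an azide group sits on C4 of a pyridine ring. It is joined to C4 through N7 and runs on through N8 to the end atom N1. Right next to C4 stands the ring nitrogen N5. On the other side of N5, the neighbouring ring carbon carries an aryl group: a phenyl ring with a methoxy group meta to the link between the two rings. The three remaining carbons of the pyridine ring each carry a hydrogen. As drawn, N8 has a formal positive charge and N1 a formal negative charge, and the molecule as a whole is neutral.

The step is a ring closure inside this one molecule, with no second partner. The end of the azide group bonds back to the ring nitrogen: N5-N1 forms, and it is the one new bond of the step. C4-N7 gains double-bond character. Nothing breaks as drawn. N7, N8 and N1 stay linked as a chain, and C4 and N5 complete the new ring around them.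

The product is `COc1cccc(-c2ccc[c:4]3[n:7][n:8][n:1][n:5]23)c1`. It has no azide group left and carries no formal charges. Its core is a five-membered ring of four nitrogens and one carbon, fused to a six-membered ring. The atoms shared by the two rings are C4 and N5, already bonded to each other in the pyridine ring. N5 now has three ring neighbours: C4, N1 and the carbon that bears the aryl group. That aryl group stays on the same carbon, directly beside N5, and its methoxy group stays meta on the phenyl ring. The three ring hydrogens also stay where they were. With its labels, the whole change is `COc1cccc(-c2ccc[c:4]([N:7]=[N+:8]=[N-:1])[n:5]2)c1>>COc1cccc(-c2ccc[c:4]3[n:7][n:8][n:1][n:5]23)c1`.

For this reaction's class there is a card, counted over 40 reactions that we computed ourselves; as drawn, each is an azide-tetrazole ring closure, and each has a path that joins its two ends; all of them start from a 2-azidopyridine with a group at position 6. Energies are electronic energies at ωB97M-V/def2-TZVP//B3LYP-D3(BJ)/def2-SVP in the gas phase; a barrier counts from the minimum at the reactant end of the path. The card's median barrier is 20.2 kcal/mol, and eight of ten of its barriers lie between 19.6 kcal/mol and 22.3 kcal/mol. As an estimate for a member left out, the median of the others has a mean absolute error of 0.9 kcal/mol; for 88% of the members it lies within two kcal/mol. Made without this reaction, the estimate is 20.2 kcal/mol. The calculation gives a barrier of 19.6 kcal/mol. Against the card's middle eight tenths this barrier lies at the span's lower edge. At 0.6 kcal/mol too high, the estimate's miss is about as large as the card's mean error of 0.9 kcal/mol. At the saddle point, for N5-N1 the card's middle eight tenths run from 1.89 Å to 1.98 Å, the card's estimate is 1.96 Å, the calculated length 1.97 Å. By how far its bonds have changed, this is an early transition state.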